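Let us put on the board what the forecaster could see, and what not. It could see the two structures, `C[C:5]1(CC(N)=O)[O:4][NH:7]1` and `C/[C:5](CC(N)=O)=[NH+:7]/[O-:4]`, the list of bonds that change, and the question that was asked. It saw no energy, no distance and no bond order.

We read the drawing ourselves. The reactant holds a three-membered ring of one carbon, one oxygen and one nitrogen. C5 carries a methyl group and a methylene group that leads on to a primary amide. N7 carries a hydrogen. In the product the ring is open. C5-O4 breaks. C5-N7 rises to a double bond. O4 stays on N7, and as drawn N7 bears the positive formal charge and O4 the negative one. No new bond is formed.

Now the forecaster's line of thought. The forecaster pictured the whole event as the stretching and heterolysis of one ring bond. It reasoned that the electron pair of that bond would end on oxygen, and that the lone pair on nitrogen would be pushed toward carbon. The forecaster judged the two groups on the ring carbon to be weak donors that would not conjugate with the growing double bond. It expected little help from them for positive character at carbon. The forecaster thought that opening the small ring would ease the climb. It also reasoned that separating charge with no medium around the molecule would keep the cost up. From these two pulls the forecaster inferred its value for the barrier. The forecaster argued that the cleavage should go a long way before the nitrogen lone pair could spread out, and that the breaking bond should be stretched accordingly. It pictured a geometry partly flattened toward the product, and it concluded that the transition state would be central.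

We turn to the calculation and start with geometry. The optimised ring has a C5-O4 distance of 1.41 Å at the reactant end of the path. The saddle point carries a single imaginary frequency of 616i cm-1 and shows a C5-O4 distance of 2.00 Å at the transition state. On this length, the forecast of 2.00 Å for C5-O4 came out exactly right, which counts as a hit.

Next we ask how high the saddle point lies. A word on conventions: energies are given in electronic energy at ωB97M-V/def2-TZVP//B3LYP-D3(BJ)/def2-SVP in the gas phase, unless something else is named, and a barrier is counted from the minimum at the reactant end of the path. In the calculation, the barrier in electronic energy above the minimum at the reactant end of the path in the gas phase, always with the saddle point and the minima on both sides as optimised at B3LYP-D3(BJ)/def2-SVP, comes to 36.7 kcal/mol at B3LYP-D3(BJ)/def2-SVP, 43.4 kcal/mol at M06-2X/def2-TZVP and 40.0 kcal/mol at ωB97M-V/def2-TZVP. The blind forecast of 32.0 kcal/mol for the barrier in electronic energy above the minimum at the reactant end of the path at ωB97M-V/def2-TZVP//B3LYP-D3(BJ)/def2-SVP in the gas phase came out 8.0 kcal/mol too low. Beyond the saddle point the nitrone end is reached with a reaction energy in electronic energy between the minima at the two ends of the path at ωB97M-V/def2-TZVP//B3LYP-D3(BJ)/def2-SVP in the gas phase that comes to -7.9 kcal/mol. As to the course of the path, the path runs in one stage.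

What remains is where on the path the saddle point sits, and for that we look at the electrons. Here by bond order is meant the Wiberg bond order in the IAO basis, by charge the IAO charge, at B3LYP-D3(BJ)/def2-SVP. Oxygen goes from a charge of -0.35 e on O4 at the reactant end of the path to a charge of -0.54 e on O4 at the transition state. Carbon goes from a charge of 0.32 e on C5 at the reactant end of the path to a charge of 0.33 e on C5 at the transition state. The two ring bonds at carbon appear as C5-O4 with a bond order of 0.41 and C5-N7 with a bond order of 1.29. For the breaking bond, C5-O4 stands at 84% of its change in bond order. Concerning position, the blind forecast that the transition state would be central does not hold: this is a late transition state.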